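`c1ccc([C@@H:1]([CH3:9])[O:5][CH:3]=[O:4])nc1`

Which bonds change when this ester comes apart, and how high is the barrier on the way?

Let us begin with what the drawing gives you. C1 bears a pyridyl ring, the methyl carbon C9 and the oxygen O5. O5 belongs to a formate group: it is bonded to C3, and C3 carries the carbonyl oxygen O4. H9 is one of the hydrogens on C9.

Here is the step as drawn: `c1ccc([C@@H:1]([CH3:9])[O:5][CH:3]=[O:4])nc1>>c1ccc([CH:1]=[CH2:9])nc1.[O:5]=[CH:3][OH:4]`.

As drawn, from left to right, this step is an ester pyrolysis (syn elimination of an acid from a carboxylic or carbonic ester).

Compare the two sides and you can name the changes. H9-O4 forms, while H9-C9 and C1-O5 break. C9-C1 rises to a double bond. O5-C3 rises to a double bond, and C3-O4 drops to a single bond. At the transition state the reacting atoms form a ring of six atoms: C1, C9, H9, O4, C3 and O5.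

Now for what someone holding only these structures might think. The forecaster reasoned that nothing charged at either end meant one continuous stage with one transition state. The forecaster thought that the pyridyl ring on C1 would stabilise positive charge as C1-O5 lengthened. The forecaster argued that O4 would be a fair proton acceptor and that the small leaving acid would help. Both features should pull the barrier below what an unsubstituted alkyl ester would show. The forecaster inferred that the methyl group would grow more acidic as C1 lost O5, and that H9 would leave C9 before settling on O4. It judged that the transition state would sit roughly midway.

A word now on what is counted. What follows is electronic energy at B3LYP-D3(BJ)/def2-SVP in the gas phase wherever nothing else is named, with each barrier counted from the minimum at the reactant end of the path. The bond orders are of Wiberg's kind, in the IAO basis.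

Now watch H9, C1 and O5: at 1% of the stretch of the path in which the bonds change the electronic energy at B3LYP-D3(BJ)/def2-SVP in the gas phase is 15.0 kcal/mol above the minimum at the reactant end of the path, with H9-O4 at 1.97 Å (bond order 0.03), H9-C9 at 1.09 Å (0.91), C1-O5 at 1.60 Å (0.81).

The blind forecast that the path would run in one stage holds: the path has a single stage.

Where does the transition state lie? The transition state lies at 65% of the stretch of the path in which the bonds change.

And its height? The calculation gives a barrier of 47.5 kcal/mol in electronic energy above the minimum at the reactant end of the path at ωB97M-V/def2-TZVP//B3LYP-D3(BJ)/def2-SVP in the gas phase. Beside that stands a barrier of 41.9 kcal/mol in electronic energy above the minimum at the reactant end of the path at B3LYP-D3(BJ)/def2-SVP in the gas phase. The blind forecast of 40.0 kcal/mol for the barrier in electronic energy above the minimum at the reactant end of the path at B3LYP-D3(BJ)/def2-SVP in the gas phase came out 1.9 kcal/mol too low, which counts as a hit.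

How far have the bonds come at that point? The blind forecast that the transition state would be central holds: judged by how far the bond changes have come at the transition state, 51% on average (under 40% early, over 60% late), the transition state is central; the per cent of the stretch says where it lies on the way, which is another measure.

Do the bonds change together or one after the other? C1-O5 reaches half of its change at 54% of the stretch of the path in which the bonds change; H9-C9 reaches half of its change at 67% of that stretch; and H9-O4 reaches half of its change at 69% of that stretch. The blind forecast that H9-C9 would change before H9-O4 along the path stays open: the calculation does not settle it. At the transition state, C1-O5 is further along than H9-C9, and at the transition state, C1-O5 is further along than H9-O4.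

Back to H9 and O4: at 74% of the stretch of the path in which the bonds change the electronic energy at B3LYP-D3(BJ)/def2-SVP in the gas phase is 36.6 kcal/mol above the minimum at the reactant end of the path, with H9-O4 at 1.17 Å (bond order 0.54), H9-C9 at 1.48 Å (0.27), C1-O5 at 2.18 Å (0.13).

At 74% of that stretch the path is not yet at its end: the energy there lies 28.0 kcal/mol above the minimum at the product end of the path. The step shows a reaction energy in electronic energy between the minima at the two ends of the path at B3LYP-D3(BJ)/def2-SVP in the gas phase that comes to 8.6 kcal/mol.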